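Which molecules stand on the two sides of this step, and which bonds between labelled atoms are lost or changed? As drawn in `COC(=O)[C@@]1(SC)C[C@@H:7]2[C:4](=O)[O:3][C@H:2]1[CH:9]=[CH:8]2>>O=[C:4]=[O:3].COC(=O)[C@@]1(SC)C[CH:7]=[CH:8][CH:9]=[CH:2]1`, C2 bears one hydrogen and the lactone oxygen O3, and it is bonded to the ring carbon that carries a methyl ester group and a methylthio group; C7 bears one hydrogen and the lactone carbonyl carbon C4, and it is bonded to a methylene group. As drawn, from left to right, this step is a retro-Diels-Alder loss of carbon dioxide from the bicyclic adduct of a 2-pyrone and an alkene.

The left side holds one molecule, a bicyclic lactone with C2 and C7 as its bridgehead carbons. Three bridges join them: O3 and C4; the alkene carbons C9 and C8, each with one hydrogen; and the pair of carbons that holds the methylene group and the ester-bearing carbon. The lactone ring has six atoms: O3, C4, C7, C8, C9 and C2.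

The right side holds two molecules. One is carbon dioxide, built from C4, O3 and the carbonyl oxygen on C4. The other is a cyclohexadiene, a ring of six carbons. The C7-C4 bond breaks and the C2-O3 bond breaks, and these two bonds are what tie the O3-C4 unit to the bridgeheads. No pair of atoms is newly joined on the product side. O3-C4 rises to a double bond. In the carbocycle, C7-C8 rises to a double bond, C9-C2 rises to a double bond, and C8-C9 drops to a single bond.

Each reaction energy is taken between the separate, relaxed molecules of the two sides; the two levels differ in how the energy is computed, not in the structures: the geometries are those of B3LYP-D3(BJ)/def2-SVP; the comparison is of electronic energies in the gas phase. The reaction energy of this step is -4.7 kcal/mol at B3LYP-D3(BJ)/def2-SVP, -2.5 kcal/mol at ωB97M-V/def2-TZVP: a shift of +2.2 kcal/mol. Over 384 counted steps of this class, the same change of level shifts the reaction energy by +1.5 kcal/mol in the median, by +0.7 kcal/mol to +2.7 kcal/mol in eight of ten; among those counted, this step lies inside that span. On a further step of the class, add 1.5 kcal/mol to its reaction energy at B3LYP-D3(BJ)/def2-SVP to estimate the one at ωB97M-V/def2-TZVP, allowing 1.2 kcal/mol, that span's farthest reach from its median; the margin is on the shift between the two levels alone, not on how accurate either level is. For this step the rule yields -4.7 kcal/mol plus 1.5 kcal/mol, that is -3.2 kcal/mol, against -2.5 kcal/mol at ωB97M-V/def2-TZVP; the two values lie 0.7 kcal/mol apart, inside the margin.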